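The question is how high the barrier of the step `C[C:1](C)=[S+:4][O-:7].COC(=O)[C:5]#[C:3]C(F)(F)F>>COC(=O)[C:5]1=[C:3](C(F)(F)F)[O:7][S:4][C:1]1(C)C` stands and what its transition state looks like.

The forecaster saw the structures and the bonds that change, and it saw no number of the calculation. The step drawn here, read from left to right, is a 1,3-dipolar cycloaddition of a sulfine (a thiocarbonyl oxide) to an alkyne. Partner A is `C[C:1](C)=[S+:4][O-:7]`, which bears C1, S4 and O7, and partner B is `COC(=O)[C:5]#[C:3]C(F)(F)F`, which bears C3 and C5. In partner A, C1 carries two methyl groups and is doubly bonded to S4, which bears a positive formal charge and is joined to O7, which bears a negative one. In partner B, C5 carries the ester group, C3 carries the trifluoromethyl group, and a triple bond joins the two. The new bonds are C1-C5 and O7-C3. C1-S4 drops to a single bond, and C5-C3 goes from a triple to a double bond. The product holds a five-membered ring of C1, C5, C3, O7 and S4.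

The forecaster thought that the highest occupied orbital of partner A would sit on carbon and sulfur (probably a mistake, as in a sulfine it lies mainly on oxygen and carbon) and that the methyl groups on C1 would raise it. It reasoned that the ester and trifluoromethyl groups would make the alkyne strongly electron-poor, so that the frontier-orbital match should be good. The forecaster assumed that the methyl groups would also add a cost at the forming carbon-carbon bond. The forecaster guessed its barrier from these points. The forecaster argued that C1-C5 should lead because C5 would accept electron density from C1 at the carbon bearing the ester group, but it mistook C5 for the alkyne's more electrophilic end, which is C3, the carbon farther from the ester. It reasoned that O7-C3 would form later, with the negative oxygen closing onto the carbon bearing the trifluoromethyl group. The forecaster concluded that C1-C5 would be the shorter contact and O7-C3 the longer one. The forecaster pictured one bond partly formed and the other still long, and it concluded that the transition state would be central.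

The height of the climb comes next. Barriers are counted from the complex of the two partners; unless something else is named they are given in free energy (low modes after Grimme, 1 atm), in the gas phase, at ωB97M-V/def2-TZVP//B3LYP-D3(BJ)/def2-SVP. Reaching the transition state deforms both partners, and the electronic distortion energy of partner A at B3LYP-D3(BJ)/def2-SVP in the gas phase, 11.4 kcal/mol, and that of partner B, 12.3 kcal/mol, are about the same. Opposite that cost stands an electronic interaction energy of -21.1 kcal/mol between the two distorted partners at the transition state at B3LYP-D3(BJ)/def2-SVP in the gas phase. The calculation also has a 2.7 kcal/mol barrier in electronic energy above the separated molecules at B3LYP-D3(BJ)/def2-SVP in the gas phase. The quantity that the question asks for is a 21.9 kcal/mol barrier in free energy (low modes after Grimme, 1 atm) above the complex of the two partners at ωB97M-V/def2-TZVP//B3LYP-D3(BJ)/def2-SVP in the gas phase. The blind forecast of 22.0 kcal/mol for the barrier in free energy (low modes after Grimme, 1 atm) above the complex of the two partners at ωB97M-V/def2-TZVP//B3LYP-D3(BJ)/def2-SVP in the gas phase came out 0.1 kcal/mol too high, which counts as a hit. The path then runs on to the product, with a reaction energy in free energy (low modes after Grimme, 1 atm) between the minima at the two ends of the path at ωB97M-V/def2-TZVP//B3LYP-D3(BJ)/def2-SVP in the gas phase that comes to -43.2 kcal/mol.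

The geometry of the saddle point is the next matter. The motion across it comes with a single imaginary frequency of 388i cm-1. The optimised structure has a C1-C5 distance of 2.62 Å at the transition state. The forecast of 2.10 Å for C1-C5 came out 0.52 Å too short. For the second forming bond it has an O7-C3 distance of 1.77 Å. The forecast of 2.40 Å for O7-C3 came out 0.63 Å too long. The path ends with a C1-C5 distance of 1.53 Å at the product end of the path and an O7-C3 distance of 1.34 Å. In the motion itself, of the stretching of the two forming bonds in the imaginary mode, O7-C3 makes up 81%.

How far have the bonds come at the saddle point? Bond orders are Wiberg bond orders in the IAO basis and charges are IAO charges, at B3LYP-D3(BJ)/def2-SVP. The two new bonds show a C1-C5 bond order of 0.18 at the transition state and an O7-C3 bond order of 0.50. The three remaining reacting bonds show a C1-S4 bond order of 1.40, a C5-C3 bond order of 2.27 and an S4-O7 bond order of 1.05. Turning to charge, partner A has given up 0.23 e of charge at the transition state, and partner B has taken up 0.23 e of charge at the transition state. In terms of progress, C1-C5 stands at 18% of its change in bond order at the transition state, and O7-C3 stands at 44% of its change in bond order. The two forming bonds have made 31% of their change in bond order on average. The blind forecast that the transition state would be central does not hold: this is an early transition state.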